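For the step `COc1ccc([C:1]2=[N:9][C@@H:6](C)[CH2:2]2)cc1>>COc1ccc([C:1](/[N:9]=[CH:6]/C)=[CH2:2])cc1`, how far along its path does the saddle point lie, and how does that position stand among the steps of its class?

The bond that has to be broken is C2-C6; what has to be made is double-bond order: C2-C1 rises to a double bond and N9-C6 rises to a double bond, while C1-N9 drops to a single bond. The step drawn here, read from left to right, is a four-electron ring opening of a 1-azetine.

The reactant has a four-membered ring. Going round it, the ring atoms are C1, N9, C6 and C2. C1 and N9 share the double bond of the ring, N9 is singly bonded to C6, C6 to C2, and C2 to C1. Every bond of the ring changes in this step, each of the four in its own way.

C1 bears the aryl group, a phenyl ring with a methoxy group para to C1. C6, the ring carbon on the other side of N9, bears a methyl group and one hydrogen, and it is a stereocentre as drawn in the reactant. C2 is a methylene carbon with two hydrogens. N9 carries no substituent; its two neighbours are C1 and C6.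

In the product the ring is gone. An open chain of four atoms runs from the methylene end C2 through C1 and N9 to C6, and the methyl group on C6 extends it. C2 and C1 share a carbon-carbon double bond, C1 and N9 a single bond, and N9 and C6 a carbon-nitrogen double bond. C1 keeps the methoxyphenyl group, and C6 keeps its methyl group and its hydrogen. C6 is a double-bonded carbon in the product and has lost its status as a stereocentre. As drawn, C1 and the methyl group stand on opposite sides of the double bond N9-C6. The atoms C2 and C6, bonded to each other in the reactant, are the two ends of the chain in the product, with C1 and N9 between them. Each hydrogen stays on its carbon from one end of the step to the other. The phenyl ring and the methoxy group are unchanged as drawn.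

A bond's progress is the share made of its change in Wiberg bond order from end to end of the path; the energies, electronic, in the gas phase, at B3LYP-D3(BJ)/def2-SVP, count from the minimum at the reactant end of the path. 32.4 kcal/mol is the barrier, -3.8 kcal/mol the reaction energy. The saddle point in numbers: C2-C6 2.12 Å (bond order 0.57). 45%: so far the breaking bond has come at the saddle point; over 284 steps of the class, computed alike, the median is 46%, and the middle eight tenths run from 44% to 50%: this step lies at the lower edge of that span, within a point of its end. Halved at the median of their reaction energies, -6.2 kcal/mol, these steps show a median of 45% at the saddle points of the more downhill half and of 47% in the other half: in this class the bonds have come less far at the saddle points of the more downhill steps; this step is of the less downhill half. Beside two other classes computed alike, from the most downhill on, each with its median reaction energy and the median of how far the bonds have come at its saddle points: a 1,3-dipolar cycloaddition of a nitrile ylide to an alkene, 166 steps: -61.9 kcal/mol, 23%; a transfer of two hydrogens from an amine borane to a carbonyl group, 97 steps: -15.3 kcal/mol, 38%; this step's class, 284 steps: -6.2 kcal/mol, 46%. On a next step of this step's class allow for 4 points to either side of the class's median: eight of ten or more of its steps lie within that; less far the more downhill that next step is. At the more reliable ωB97M-V/def2-TZVP the median reaction energy for the 1,3-dipolar cycloaddition of a nitrile ylide to an alkene would be about -70 kcal/mol in place of -61.9 kcal/mol.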